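The question is how far along its path the saddle point of the step below lies, and where that position stands among the steps of its class.

At the reactant end of the path, before any bond has started to change, there is one molecule, and the step as drawn is `CC(=O)O[C:2]1=[CH:7][CH2:3][C:5](=O)[O:4][C@H:6]1C>>CC(=O)O/[C:2]([CH:7]=[CH2:3])=[CH:6]/C.O=[C:5]=[O:4]`. As drawn, from left to right, this step is a retro-hetero-Diels-Alder loss of carbon dioxide from a 3,6-dihydro-2-pyranone to a diene.

The reactant is `CC(=O)O[C:2]1=[CH:7][CH2:3][C:5](=O)[O:4][C@H:6]1C`. Its ring is six-membered, with five carbons and one oxygen. Going round from the ring ester, C5 carries the carbonyl oxygen outside the ring and is bonded to the ring oxygen O4 and to C3. C3 carries two hydrogens and is bonded to C7. C7 carries one hydrogen and is joined to C2 by the double bond of the ring. C2 bears the acetoxy group through its oxygen and is bonded to C6. C6 is the one stereocentre as drawn: it carries a methyl group and one hydrogen, and it closes the ring to O4.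

At the other end of the path stand two molecules, the diene `[CH2:3]=[CH:7]/[C:2](=[CH:6]\C)OC(C)=O` and carbon dioxide, `O=[C:5]=[O:4]`. Reading the two sides against each other gives the changes. C3-C5 breaks. C6-O4 breaks. These are the two bonds that break, and no bond forms between atoms that were apart in the reactant. The remaining changes are in bond order. C3-C7 rises to a double bond. C2-C6 rises to a double bond. C7-C2 drops to a single bond. O4-C5 rises to a double bond, and C5 leaves with its two oxygens as carbon dioxide.

The groups at the reacting atoms stay where they were drawn. The acetoxy group sits on C2 on both sides of the arrow, and in the diene C2 is an inner carbon of the chain C3, C7, C2, C6. The methyl group sits on C6, which becomes an end of that chain and keeps one hydrogen. C3 is the other end, a methylene end with no substituent. C7 bears only its hydrogen.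

Energies are electronic, at B3LYP-D3(BJ)/def2-SVP in the gas phase, counted from the minimum at the reactant end of the path; how far a bond has come means the share made of its change in Wiberg bond order between the path's two ends. 41.5 kcal/mol is the barrier, +0.1 kcal/mol the reaction energy. The saddle point has C3-C5 at 1.79 Å (bond order 0.59) and C6-O4 at 2.26 Å (bond order 0.23). At the saddle point the two breaking bonds have come 56% of their way on the mean; its class, 409 steps computed alike, has a median of 53%, with eight of ten from 50% to 56%: this step lies at the upper edge of that span, within a point of its end. Up to a reaction energy of -0.4 kcal/mol, their median, these steps make up the half with the lower reaction energies, with saddle points at a median of 53%; the other half at 54%: within a point of each other: in this class the two halves do not part; this step is of the half with the higher reaction energies. Three classes computed alike, in the order of their median reaction energies, each with that median and with the median of how far the bonds have come at its saddle points: 1,461 steps of the kind a 1,3-dipolar cycloaddition of a nitrile oxide to an alkene: -34.6 kcal/mol, 26%; 195 steps of the kind a rearrangement of an isocyanide to a nitrile: -19.3 kcal/mol, 61%; this step's own class, 409 steps: -0.4 kcal/mol, 53%. Over the steps of this step's class the bond in C3-C5's place is the further along at the saddle point in 0 of every 100, the one in C6-O4's place in 100; in 0 the two are level or no call can be made; in this step C6-O4 is the further along. Within 3 points of the median of this step's class: there lie eight of ten or more of its steps, and so much a next step of the class has to allow for. At the more reliable ωB97M-V/def2-TZVP the median reaction energy for the 1,3-dipolar cycloaddition of a nitrile oxide to an alkene would be about -45 kcal/mol in place of -34.6 kcal/mol.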